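Notes to self on this fragmentation. The ring of `C[C@H:2]1[CH2:5][N:8](C)[C:7]1=O` has four atoms. C2 carries a methyl group and is bonded to the carbonyl carbon C7 and to the methylene C5. N8 carries the other methyl group and sits between C5 and C7. Two bonds must break, C2-C7 and C5-N8. C2-C5 rises to a double bond. N8-C7 rises to a double bond. The pieces that leave are `C=CC` and `CN=C=O`.

The forecaster thought the two methyl groups would help only modestly. It reasoned that orbital symmetry would disfavour a synchronous path. It expected an asynchronous route to pass through substantial bond breaking before the new pi bonds paid anything back. The forming isocyanate should be stable, but the forecaster judged the trade of two ring bonds for two pi bonds to be costly. It expected the fragmentation to be endothermic overall.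

Now the convention for every number below: the level is ωB97M-V/def2-TZVP//B3LYP-D3(BJ)/def2-SVP in the gas phase and the energies are given in electronic energy, unless something else is named; a barrier is counted from the reactant at its lowest located minimum. Starting from the bare electronic energy, the calculation gives a barrier of 59.3 kcal/mol in electronic energy above the reactant at its lowest located minimum at ωB97M-V/def2-TZVP//B3LYP-D3(BJ)/def2-SVP in the gas phase. The blind forecast of 55.0 kcal/mol for the barrier in electronic energy above the reactant at its lowest located minimum at ωB97M-V/def2-TZVP//B3LYP-D3(BJ)/def2-SVP in the gas phase lies 4.3 kcal/mol under the calculated value. For the overall fragmentation there is an 18.0 kcal/mol reaction energy in electronic energy between the separate, relaxed molecules of the two sides at ωB97M-V/def2-TZVP//B3LYP-D3(BJ)/def2-SVP in the gas phase. The blind forecast of 18.0 kcal/mol for the reaction energy in electronic energy between the separate, relaxed molecules of the two sides at ωB97M-V/def2-TZVP//B3LYP-D3(BJ)/def2-SVP in the gas phase is exactly the calculated value and counts as a hit.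

Back to the barrier, going through the kinds of energy one at a time. Zero-point energy is the vibrational energy that a molecule keeps even in its lowest vibrational state. With that term included, the climb comes out as a barrier of 56.2 kcal/mol in electronic energy with zero-point energy above the reactant at its lowest located minimum at ωB97M-V/def2-TZVP//B3LYP-D3(BJ)/def2-SVP in the gas phase. Seen as a shift on the geometry's own terms, going from electronic energy to electronic energy with zero-point energy at B3LYP-D3(BJ)/def2-SVP in the gas phase lowers the barrier, counted from the reactant at its lowest located minimum, by 3.1 kcal/mol. Enthalpy comes next, with a barrier of 56.5 kcal/mol in enthalpy above the reactant at its lowest located minimum at ωB97M-V/def2-TZVP//B3LYP-D3(BJ)/def2-SVP in the gas phase. The harmonic treatment of free energy yields a barrier of 55.9 kcal/mol in free energy (harmonic, 1 atm) above the reactant at its lowest located minimum at ωB97M-V/def2-TZVP//B3LYP-D3(BJ)/def2-SVP in the gas phase. Handling the low modes separately yields a barrier of 56.1 kcal/mol in free energy (low modes after Grimme, 1 atm) above the reactant at its lowest located minimum at ωB97M-V/def2-TZVP//B3LYP-D3(BJ)/def2-SVP in the gas phase. The standard state is the last thing to vary: the harmonic case stands at a barrier of 55.9 kcal/mol in free energy (harmonic, 1 M) above the reactant at its lowest located minimum at ωB97M-V/def2-TZVP//B3LYP-D3(BJ)/def2-SVP in the gas phase, and the low-mode case at a barrier of 56.1 kcal/mol in free energy (low modes after Grimme, 1 M) above the reactant at its lowest located minimum at ωB97M-V/def2-TZVP//B3LYP-D3(BJ)/def2-SVP in the gas phase.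

Next, the other levels of theory. Keeping the structures of the saddle point and of the minima on both sides as B3LYP-D3(BJ)/def2-SVP gave them, the barrier in electronic energy above the reactant at its lowest located minimum in the gas phase is 58.1 kcal/mol at B3LYP-D3(BJ)/def2-SVP, 59.2 kcal/mol at M06-2X/def2-TZVP, 64.3 kcal/mol at PBE0-D3(BJ)/def2-SVP, 59.4 kcal/mol at PBE0-D3(BJ)/def2-TZVP and 59.3 kcal/mol at ωB97M-V/def2-TZVP. One functional here comes with two basis sets, so it is worth noting both shifts. With the first, in electronic energy in the gas phase, the change from B3LYP-D3(BJ)/def2-SVP to PBE0-D3(BJ)/def2-SVP//B3LYP-D3(BJ)/def2-SVP raises the barrier, counted from the reactant at its lowest located minimum, by 6.1 kcal/mol. With the second, in electronic energy in the gas phase, the change from B3LYP-D3(BJ)/def2-SVP to PBE0-D3(BJ)/def2-TZVP//B3LYP-D3(BJ)/def2-SVP raises the barrier, counted from the reactant at its lowest located minimum, by 1.3 kcal/mol.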